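A: The forecaster saw the structures, the bonds that change, the level, the medium and the question asked. It saw no number of the calculation. The step in front of it was `CC(C)(C)O[C:5]([O:7][CH2:8][C:6]#[CH:9])=[CH2:4]>>CC(C)(C)O[C:5](=[O:7])[CH2:4][CH:9]=[C:6]=[CH2:8]`.

B: What can anyone read off that drawing?

A: C5 carries the tert-butoxy oxygen, O7 and a double bond to the methylene end C4. O7 is joined to C8, and C8 is joined to the alkyne carbon C6, which ends in C9. C4-C9 forms and O7-C8 breaks. C5-O7 rises to a double bond, and C4-C5 drops to a single bond. In the other arm C8-C6 gains double-bond character, and C6-C9 goes from a triple bond to a double bond. The atoms C4, C5, O7, C8, C6 and C9 form a ring of six at the transition state.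

B: And the class of the step?

A: The step drawn here, read from left to right, is a propargyl Claisen-type [3,3]-sigmatropic rearrangement to an allene.

B: What would somebody with only that drawing make of the tert-butoxy group?

A: The forecaster reasoned that this donor would favour positive character at C5 as O7-C8 stretched. It reasoned that the donor should also lower the barrier.

B: And the alkyne end?

A: The forecaster argued that bending the alkyne toward an allene would cost energy and raise the barrier. It concluded that these two pulls would balance in one figure for the barrier.

B: What look would it give the transition state?

A: The forecaster pictured the forming bond still long and the breaking bond stretched. The forecaster thought that gaining the ester carbonyl would make the step strongly exothermic and keep the transition state from lying late. It expected a transition state central between reactant and product. It guessed one length for each of the two bonds.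

B: Take the new bond, then.

A: The product end has a C4-C9 distance of 1.52 Å at the product end of the path. The saddle point has a C4-C9 distance of 2.23 Å at the transition state. The forecast of 2.25 Å for C4-C9 is 0.02 Å longer than the calculated value and counts as a hit.

B: The bond that breaks?

A: The path opens with an O7-C8 distance of 1.43 Å at the reactant end of the path. The saddle point carries an O7-C8 distance of 1.67 Å at the transition state. The forecast of 2.00 Å for O7-C8 is 0.33 Å longer than the calculated value.

B: What motion belongs to that saddle point?

A: The optimised structure has a single imaginary frequency of 481i cm-1. Of the stretching of the two forming and breaking bonds in the imaginary mode, C4-C9 makes up 61%. Of the stretching of the two forming and breaking bonds in the imaginary mode, O7-C8 makes up 39%. The path has a single stage.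

B: How high is the climb, and what does the whole step release?

A: What follows is electronic energy at ωB97M-V/def2-TZVP on geometries from B3LYP-D3(BJ)/def2-SVP in the gas phase wherever nothing else is named, with each barrier counted from the reactant at its lowest located minimum. For the whole step the calculation has a reaction energy in electronic energy between the separate, relaxed molecules of the two sides at ωB97M-V/def2-TZVP//B3LYP-D3(BJ)/def2-SVP in the gas phase that comes to -41.1 kcal/mol. The climb comes out as a barrier in electronic energy above the reactant at its lowest located minimum at ωB97M-V/def2-TZVP//B3LYP-D3(BJ)/def2-SVP in the gas phase that comes to 25.6 kcal/mol. The blind forecast of 26.0 kcal/mol for the barrier in electronic energy above the reactant at its lowest located minimum at ωB97M-V/def2-TZVP//B3LYP-D3(BJ)/def2-SVP in the gas phase lies 0.4 kcal/mol over the calculated value and counts as a hit.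

B: What do the two ends of the breaking bond carry?

A: The bond orders are of Wiberg's kind, in the IAO basis and the charges are IAO charges, at B3LYP-D3(BJ)/def2-SVP. The reactant end has O7 with a charge of -0.36 e at the reactant end of the path and C8 with a charge of -0.05 e. The saddle point has O7 with a charge of -0.41 e at the transition state and C8 with a charge of -0.09 e.

B: And the bonds of the ring, how far have they come?

A: The two bonds on the drawing stand at C4-C9 with a bond order of 0.31 and O7-C8 with a bond order of 0.63. Around the ring the calculation has C5-O7 with a bond order of 1.23, C8-C6 with a bond order of 1.27 and C4-C5 with a bond order of 1.48. C4-C9 has made 31% of its change in bond order. Likewise, O7-C8 has made 32% of its change in bond order. O7-C8 and C4-C9 are about equally far along at the transition state.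

B: Where does that put the saddle point on the path?

A: On average the two forming and breaking bonds stand at 32% of their change in bond order at the transition state. The blind forecast that the transition state would be central does not hold: the saddle point is early.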